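Good morning, everyone. Take the compound `CO[C:3]1=[N:6][C@H:8](c2ccc(Cl)cc2)[CH2:9]1` and walk round its ring with me. The ring has four atoms: C3, N6, C8 and C9. What sits on them? C3 carries the methoxy group through its oxygen and is joined by a double bond to N6. N6 has no substituent of its own. C8 carries one hydrogen and a para-chlorophenyl group, and it is a stereocentre as drawn. C9 is a plain methylene, bonded to both C8 and C3. So the two ring carbons next to the nitrogen carry the groups, and the carbon opposite the nitrogen carries hydrogens alone.

Now look at the other side of the arrow: `CO[C:3](/[N:6]=[CH:8]/c1ccc(Cl)cc1)=[CH2:9]`. What has become of the ring? It is gone, and you can walk along an open chain: C9, C3, N6, C8. C9 is a terminal methylene, doubly bonded to C3. C3 keeps the methoxy group. N6 stands between C3 and C8 and is doubly bonded to C8, which keeps the para-chlorophenyl group and its hydrogen. C8 has three neighbours in the product, so the stereocentre of the ring is gone. Count the atoms on both sides and you find two isomers: nothing enters and nothing leaves.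

Which bonds must change? C8-C9 breaks, and it is the one bond lost in this step. C3-C9 rises to a double bond. N6-C8 rises to a double bond. C3-N6 drops to a single bond. You will find no new connection between atoms that were apart, and the two double bonds of the product are joined through that single bond.

How high is the barrier to that open chain? Each number in a solvent rests on single points at the gas-phase geometries, in electronic energy at B3LYP-D3(BJ)/def2-SVP, and is set against the gas phase; the barrier is counted from the minimum at the reactant end of the path; up to 0.5 kcal/mol counts as about the same. In the calculation this ring opening has a barrier of 28.4 kcal/mol in the gas phase. In the conductor-like model acetonitrile raises the barrier by 0.8 kcal/mol and toluene raises it by 0.4 kcal/mol: the second counts as about the same as in the gas phase. In SMD acetonitrile raises the barrier by 1.7 kcal/mol and toluene raises it by 1.1 kcal/mol. The two continuum models part most for acetonitrile: SMD gives a barrier 0.9 kcal/mol higher than the conductor-like model. Charges are IAO charges. The labelled atoms are the four ring atoms C3, N6, C8 and C9 as drawn, where C8-C9 breaks, C3-C9 and N6-C8 rise to double bonds and C3-N6 drops to a single bond. Signs aside, the labelled atoms bear 0.11 e more charge at the transition state than at the reactant end of the path. In every 100 steps computed alike whose labelled atoms bear over 0.10 e more charge, signs aside, at the transition state, acetonitrile in the conductor-like model lowers the barrier in 64, raises it in 16 and leaves it about the same in 20: this step belongs to the 16 with the higher barrier; in SMD acetonitrile raises this step's barrier.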